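Read from the left, `C[C:6]#[C:4][CH2:5][N@+:2](C)(c1ccc(C#N)cc1)[O-:8]>>C[C:6](=[C:4]=[CH2:5])[O:8][N:2](C)c1ccc(C#N)cc1` puts a formal positive charge on N2 and a formal negative charge on O8, and these two atoms are bonded to each other. Besides O8, N2 bears a methyl group, a phenyl ring with a cyano group in the para position, and the methylene carbon C5. C5 is joined to C4, C4 is joined by a triple bond to C6, and C6 carries a methyl group. The chain from O8 to C6 runs through N2, C5 and C4, so the new bond joins the two ends of that chain. On the right, O8 stands between C6 and N2, both formal charges are gone, and C6, C4 and C5 make up an allene with C5 as its methylene end. As drawn, C6-O8 forms and C5-N2 breaks. C4-C5 gains double-bond character, and C6-C4 is drawn triple on the left and double on the right.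

As drawn, from left to right, this step is a [2,3] shift of propargylamine N-oxides to O-allenyl hydroxylamines.

The saddle point and the minima on both sides were optimised at B3LYP-D3(BJ)/def2-SVP in gas phase. How high is the barrier on that surface, what energy separates the two ends of the step, and how far do these numbers differ from level to level? Energies are given in electronic energy at B3LYP-D3(BJ)/def2-SVP in the gas phase and a barrier is counted from the reactant at its lowest located minimum, unless something else is named. The calculation gives a barrier that comes to 11.4 kcal/mol in electronic energy above the reactant at its lowest located minimum at B3LYP-D3(BJ)/def2-SVP in the gas phase. Across the whole step it has a -25.5 kcal/mol reaction energy in electronic energy between the reactant and the product, each at its lowest located minimum at B3LYP-D3(BJ)/def2-SVP in the gas phase.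

Two further levels enter as single points on those same optimised structures, and what follows concerns this one saddle point alone. The first single point yields a barrier that comes to 20.8 kcal/mol in electronic energy above the reactant at its lowest located minimum at M06-2X/6-311+G(d,p)//B3LYP-D3(BJ)/def2-SVP in the gas phase. For the step as a whole it has a -17.1 kcal/mol reaction energy in electronic energy between the reactant and the product, each at its lowest located minimum at M06-2X/6-311+G(d,p)//B3LYP-D3(BJ)/def2-SVP in the gas phase. From B3LYP-D3(BJ)/def2-SVP to M06-2X/6-311+G(d,p)//B3LYP-D3(BJ)/def2-SVP the barrier, counted from the reactant at its lowest located minimum, rises by 9.4 kcal/mol; both barriers are in electronic energy in the gas phase.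

The second single point yields a barrier that comes to 19.8 kcal/mol in electronic energy above the reactant at its lowest located minimum at ωB97M-V/def2-TZVP//B3LYP-D3(BJ)/def2-SVP in the gas phase. Between the two ends of the step it places a -18.9 kcal/mol reaction energy in electronic energy between the reactant and the product, each at its lowest located minimum at ωB97M-V/def2-TZVP//B3LYP-D3(BJ)/def2-SVP in the gas phase. From B3LYP-D3(BJ)/def2-SVP to ωB97M-V/def2-TZVP//B3LYP-D3(BJ)/def2-SVP the barrier, counted from the reactant at its lowest located minimum, rises by 8.4 kcal/mol; both barriers are in electronic energy in the gas phase.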